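Notes on this ring closure, starting from the drawing: `C/[N+:6]([CH2-:4])=[CH:3]/C#N.FC(F)(F)[C:9]#[CH:7]>>C[N:6]1[CH2:4][C:9](C(F)(F)F)=[CH:7][C@H:3]1C#N`. On the left, N6 carries a methyl group and stands between two carbons. C4 is a bare methylene end with the formal negative charge. C3 has one hydrogen and the cyano group, and a double bond ties it to N6, which holds the formal positive charge. So the cyano group sits directly on one end of the three-atom chain C4, N6, C3, while the other end carries hydrogens alone. The second molecule is a terminal alkyne: C7 has a hydrogen, C9 carries the trifluoromethyl group, and a triple bond joins them.

Now the connections on the right. C3 is bonded to C7 and C4 is bonded to C9, so the chain and the alkyne make a five-membered ring of N6, C4, C9, C7 and C3. Keep that pairing straight: the trifluoromethyl carbon goes to the methylene end, and the alkyne carbon with the hydrogen goes to the carbon with the cyano group. In the ring the two groups stand on C3 and C9, with C7 between them. C4 is now a ring methylene between N6 and C9, and C7 keeps its hydrogen next to C3. The one double bond of the ring is C7-C9. N6 is a neutral ring nitrogen with three single bonds, still carrying its methyl group, and the formal charges are gone. C3 has four different neighbours, namely hydrogen, the cyano group, N6 and C7, and the drawing fixes its configuration. This is one step, with a single saddle point between the two molecules and the ring. The question left is the height of that saddle point.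

Each number in a solvent rests on single points at the gas-phase geometries, in electronic energy at B3LYP-D3(BJ)/def2-SVP, and is set against the gas phase; the barrier is counted from the complex of the two partners; up to 0.5 kcal/mol counts as about the same. For this one saddle point the calculation finds a barrier of 4.1 kcal/mol in the gas phase. Acetonitrile lowers the barrier by 1.2 kcal/mol in the conductor-like model and lowers it by 1.2 kcal/mol in SMD. Toluene lowers the barrier by 0.6 kcal/mol in the conductor-like model and lowers it by 0.4 kcal/mol in SMD: the second counts as about the same as in the gas phase. Acetonitrile leaves the barrier 0.6 kcal/mol below where toluene leaves it, both in the conductor-like model. The charges are IAO charges. The labelled atoms are C3, C4 and N6 of the three-atom chain and C7 and C9 of the alkyne; at them C3-C7 and C4-C9 form, and C7-C9 goes from a triple to a double bond as drawn. The labelled atoms bear about as much charge, whatever its sign, at the transition state as at the reactant end of the path. In every 100 steps computed alike whose labelled atoms bear about as much charge, signs aside, at the transition state, acetonitrile in the conductor-like model lowers the barrier in 55, raises it in 12 and leaves it about the same in 33: this step belongs to the 55 with the lower barrier; in SMD acetonitrile lowers this step's barrier.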